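`F[C:3]([CH:2]=[CH2:7])=[CH2:6].O=C[C:4](Cl)=[CH2:9]>>O=C[C@@:4]1(Cl)[CH2:7][CH:2]=[C:3](F)[CH2:6][CH2:9]1`

`CC[C:3]([CH:2]=[CH2:7])=[CH2:6].O=C[C:4](Cl)=[CH2:9]>>CC[C:3]1=[CH:2][CH2:7][C@@:4](Cl)(C=O)[CH2:9][CH2:6]1`

As drawn, from left to right, either reaction is a Diels-Alder reaction.

Both reactions use the same partner, a three-carbon aldehyde whose alkene carbon C4 carries a chlorine atom and the formyl group, with C9 as its methylene end. Both dienes have the same four-carbon chain, C6, C3, C2 and C7, with double bonds at C3-C6 and C7-C2. In the fluoro member and the ethyl member alike, two bonds form: C7-C4 and C6-C9. No two bonded atoms come apart. C7-C2, C3-C6 and C4-C9 each drop to a single bond, and C2-C3 rises to a double bond. The one change between the members is the group on C3: a fluorine atom in the fluoro member, an ethyl group in the ethyl member. C3 is an inner carbon of the diene and takes on no new bond to the partner; it stands directly next to C6, which does. Each product is a cyclohexene, a six-membered ring of C4, C7, C2, C3, C6 and C9, with its double bond at C2-C3. C4 keeps the chlorine atom and the formyl group, and C3 keeps the fluorine atom in the fluoro member's product and the ethyl group in the ethyl member's.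

Which barrier is the lower is said only for gaps over 1.0 kcal/mol; both members' barriers are counted from the separated molecules; the barriers are given in electronic energy, in the gas phase; the geometries come from B3LYP-D3(BJ)/def2-SVP for both levels. Each member's transition state is the exo one; the endo paths are not compared here.

At M06-2X/def2-TZVP the calculation gives 16.0 kcal/mol for the fluoro member and 14.6 kcal/mol for the ethyl member, a gap of 1.4 kcal/mol with the ethyl member as the lower.

For the fluoro member the barrier at ωB97M-V/def2-TZVP is 17.3 kcal/mol, for the ethyl member it is 15.6 kcal/mol; the ethyl member's is the lower by 1.7 kcal/mol.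

From M06-2X/def2-TZVP to ωB97M-V/def2-TZVP the fluoro member's barrier moves by +1.3 kcal/mol and the ethyl member's by +1.0 kcal/mol; taken as the ethyl member's barrier less the fluoro member's, the gap is -1.4 kcal/mol at M06-2X/def2-TZVP and -1.7 kcal/mol at ωB97M-V/def2-TZVP, a move of 0.3 kcal/mol.

With 3,577 pairs of 3,821 reactions of this class counted, 0.8 kcal/mol is the median size of a barrier's move and 0.2 kcal/mol that of a gap's; eight of ten gaps move by 0.3 kcal/mol or less; among the 1,957 pairs with a called gap at M06-2X/def2-TZVP the order is the same at ωB97M-V/def2-TZVP for 1,832, the other way round for none and too close to call for 125; this pair is among those counted.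

For a further pair of this class, the gap at ωB97M-V/def2-TZVP is usually found within 0.3 kcal/mol of the gap at M06-2X/def2-TZVP; against a gap's 0.2 kcal/mol, a barrier's own median move is 0.8 kcal/mol: twice as much or more; these numbers are on the change of level alone, not on how true either level is.

The gap of this pair moves by 0.3 kcal/mol, which lies within the 0.3 kcal/mol that covers eight cases of ten; the pair's order holds: the ethyl member has the lower barrier at M06-2X/def2-TZVP and at ωB97M-V/def2-TZVP.

How often such an estimate holds was counted on some computed cases of the class; for further cases it may hold less often.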